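For the step `FC(F)(F)c1cccc(/[CH:3]=[CH:8]/[CH2:9][B:2]2OCCO2)c1>>FC(F)(F)c1cccc([C@@H:3]([CH:8]=[CH2:9])[B:2]2OCCO2)c1`, in which B2-C3 has to be made and B2-C9 has to be broken, what do the structures show, and what does the barrier come to? The step drawn here, read from left to right, is a 1,3-borotropic shift of an allylboron compound. The bond to be made joins boron to C3, and the bond to be broken joins the same boron to C9. Two other bonds change along the chain of three carbons, C3, C8 and C9.

In the reactant, C3 bears one hydrogen and an aryl ring, a benzene ring with a trifluoromethyl group meta to the chain. C8 bears one hydrogen and lies between C3 and C9. C3 and C8 share the double bond of the reactant, and the aryl ring and C9 stand trans across it as drawn. C9 is a methylene carbon, bearing two hydrogens and B2. B2 belongs to a five-membered ring made up of B2, two oxygen atoms and two methylene carbons. Both oxygens are bound to B2 and are linked by the two-carbon bridge, and C9 is the third atom bound to B2.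

In this step B2-C3 forms and B2-C9 breaks, so boron passes from one end of the chain to the other. C9-C8 rises to a double bond and C8-C3 drops to a single bond. The aryl ring and the boron ring stay as drawn. The product has a new stereocentre at C3, which now bears hydrogen, the aryl ring, B2 and C8, and C9 is now the methylene end of a terminal vinyl group.

The geometries come from B3LYP-D3(BJ)/def2-SVP; the barriers, electronic energies in the gas phase, count from the reactant at its lowest located minimum. 41.9 kcal/mol at B3LYP-D3(BJ)/def2-SVP, 44.2 kcal/mol at B3LYP-D3(BJ)/def2-TZVP: this step's barrier moves by +2.3 kcal/mol between the two. In its class, 49 steps computed alike, the same change comes to +2.2 kcal/mol in the median and to between +1.6 kcal/mol and +2.6 kcal/mol in eight of ten: this step lies inside that span. For a next step of this class computed alike: add the class's median to the barrier at B3LYP-D3(BJ)/def2-SVP and allow for 0.6 kcal/mol: in eight of ten or more of these steps the sum lay that near the barrier at B3LYP-D3(BJ)/def2-TZVP. This step's own sum, 44.1 kcal/mol, misses its barrier at B3LYP-D3(BJ)/def2-TZVP by 0.1 kcal/mol: within the allowance; without the median added the miss is 2.3 kcal/mol; this step is one of the 49 steps counted.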